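In the reactant `C=[C:8]1[O:7][C:6](=O)[C@:1]1(C)c1ccoc1`, C1 carries a methyl group and a furan ring and is bonded to the carbonyl carbon C6, while C8 carries an exocyclic methylene group and is bonded to O7. The ring of this lactone is four-membered. The step as drawn is `C=[C:8]1[O:7][C:6](=O)[C@:1]1(C)c1ccoc1>>C=[C:8]=[O:7].C[C:1](c1ccoc1)=[C:6]=O`. As drawn, from left to right, this step is a [2+2] cycloreversion of a 4-alkylidene beta-lactone to two ketenes. The bonds C1-C8 and C6-O7 break, and C1-C6 and O7-C8 rise to double bonds. C8 leaves with its methylene group and O7 as `C=C=O`, and C1 leaves with C6 and its two substituents as `CC(=C=O)c1ccoc1`.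

From the structures one would expect C1 to be stabilised by C6 and the furan ring as the ring opens. The forecaster expected the groups on C1 to lower the barrier somewhat. Breaking two bonds of a small ring to reach two cumulenes should still be demanding. For the energy of the whole step, the forecaster reasoned that opening the small ring would release some energy but that two ordinary bonds would give way to the weaker bonds of two ketenes. The forecaster expected the step to be uphill, with conjugation in the substituted ketene trimming the cost.

The level is ωB97M-V/def2-TZVP//B3LYP-D3(BJ)/def2-SVP in the gas phase and the energies are given in electronic energy, unless something else is named; a barrier is counted from the reactant at its lowest located minimum. For the climb to the saddle point, the calculation finds a 49.0 kcal/mol barrier in electronic energy above the reactant at its lowest located minimum at ωB97M-V/def2-TZVP//B3LYP-D3(BJ)/def2-SVP in the gas phase. The blind forecast of 42.0 kcal/mol for the barrier in electronic energy above the reactant at its lowest located minimum at ωB97M-V/def2-TZVP//B3LYP-D3(BJ)/def2-SVP in the gas phase lies 7.0 kcal/mol under the calculated value. A second starting point gives a 48.8 kcal/mol barrier in electronic energy above the minimum at the reactant end of the path at ωB97M-V/def2-TZVP//B3LYP-D3(BJ)/def2-SVP in the gas phase.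

The same structures can also be carried through other levels of theory: on the geometries optimised at B3LYP-D3(BJ)/def2-SVP, the saddle point's and those of the minima on both sides, the barrier in electronic energy above the reactant at its lowest located minimum in the gas phase comes to 46.9 kcal/mol at B3LYP-D3(BJ)/def2-SVP, 52.0 kcal/mol at M06-2X/6-31G(d), 48.2 kcal/mol at PBE0-D3(BJ)/def2-TZVP, 49.0 kcal/mol at ωB97X-D/6-311+G(d,p) and 49.0 kcal/mol at ωB97M-V/def2-TZVP. Each shift is counted against the level of the geometries. In a first comparison, in electronic energy in the gas phase, the change from B3LYP-D3(BJ)/def2-SVP to M06-2X/6-31G(d)//B3LYP-D3(BJ)/def2-SVP raises the barrier, counted from the reactant at its lowest located minimum, by 5.1 kcal/mol. In a second, in electronic energy in the gas phase, the change from B3LYP-D3(BJ)/def2-SVP to PBE0-D3(BJ)/def2-TZVP//B3LYP-D3(BJ)/def2-SVP raises the barrier, counted from the reactant at its lowest located minimum, by 1.3 kcal/mol. In a third, in electronic energy in the gas phase, the change from B3LYP-D3(BJ)/def2-SVP to ωB97X-D/6-311+G(d,p)//B3LYP-D3(BJ)/def2-SVP raises the barrier, counted from the reactant at its lowest located minimum, by 2.1 kcal/mol.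

The path ends with a 24.1 kcal/mol reaction energy in electronic energy between the minima at the two ends of the path at ωB97M-V/def2-TZVP//B3LYP-D3(BJ)/def2-SVP in the gas phase. It also carries a 21.3 kcal/mol reaction energy in electronic energy between the minima at the two ends of the path at B3LYP-D3(BJ)/def2-SVP in the gas phase. The step further shows a 28.4 kcal/mol reaction energy in electronic energy between the separate, relaxed molecules of the two sides at ωB97M-V/def2-TZVP//B3LYP-D3(BJ)/def2-SVP in the gas phase. The blind forecast of 17.0 kcal/mol for the reaction energy in electronic energy between the separate, relaxed molecules of the two sides at ωB97M-V/def2-TZVP//B3LYP-D3(BJ)/def2-SVP in the gas phase lies 11.4 kcal/mol under the calculated value.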